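`C/[C:4]([CH3:8])=[C:6](\C1CCC1)[CH:7]=[O:3]`

Two methyl groups sit on C4, and a cyclobutyl group and a formyl group sit on C6, in the reaction as drawn: `C/[C:4]([CH3:8])=[C:6](\C1CCC1)[CH:7]=[O:3]>>C[C:4](=[CH2:8])/[C:6](C1CCC1)=[CH:7]\[OH:3]`. As drawn, from left to right, this step is a [1,5] sigmatropic shift of hydrogen from a methyl group, cis to the carbonyl group, to the oxygen of an enone or enal, giving a dienol. The reactant is an enal whose carbon-carbon double bond joins C4 to C6, and neither of these two alkene carbons carries a hydrogen. C7 is the aldehyde carbon: it is attached to C6, doubly bonded to O3, and bears one hydrogen. C8 is the methyl carbon that carries H8 among its three hydrogens. The atoms C8, C4, C6, C7 and O3 form an unbranched chain of five, with H8 at one end and the carbonyl oxygen at the other. H8 passes from C8 to O3: the H8-C8 bond breaks and the H8-O3 bond forms. In the same step, C8-C4 rises to a double bond, C4-C6 drops to a single bond, C6-C7 rises to a double bond, and C7-O3 drops to a single bond. In the product, C8 is a methylene end, O3 is a hydroxyl oxygen on C7, and O3 stands cis to C4 across the C6-C7 double bond. The geometries are those optimised in the gas phase, and a solvent model enters by single-point energies on them; all barriers rest on electronic energies from B3LYP-D3(BJ)/def2-SVP; the zero of every barrier is the reactant at its lowest located minimum. This step's barrier is 25.6 kcal/mol in the gas phase and 26.4 kcal/mol in a conductor-like polarizable continuum model of acetonitrile, a shift of +0.8 kcal/mol with the change of medium. Among the steps counted for the class, 169 in all, the median of the shifts is +1.1 kcal/mol, and +0.7 kcal/mol to +1.5 kcal/mol is the span of eight in ten; this step is one of the counted; it lies within that span. When a further step of the class is taken up, to get the barrier in the conductor-like model of acetonitrile, add 1.1 kcal/mol to the one in the gas phase, the margin being 0.4 kcal/mol, the farthest that the span runs from its median; the margin is as wide as the shift scatters in the class and says nothing of a model's accuracy. With this step's own numbers the rule reads 25.6 kcal/mol plus 1.1 kcal/mol, or 26.7 kcal/mol, beside 26.4 kcal/mol computed in the conductor-like model of acetonitrile, a distance of 0.3 kcal/mol, inside the margin; with nothing added the gap would be 0.8 kcal/mol.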